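In the reaction `CC(C)O[C:5](/[CH:2]=[CH:6]\[CH:3]=[CH:1]\C)=[C:4]=O>>CC(C)O[C:5]1=[CH:2][CH:6]=[CH:3][C@H:1](C)[C:4]1=O`, a methyl group and one hydrogen sit on C1, the open end of the carbon chain, and an isopropoxy group sits on C5, the carbon next to the ketene carbon C4. As drawn, from left to right, this step is a six-electron ring closure of a dienylketene to a cyclohexa-2,4-dienone. The reactant `C/[CH:1]=[CH:3]/[CH:6]=[CH:2]\[C:5](=[C:4]=O)OC(C)C` carries its ketene unit at one end: C4 bears the oxygen and is doubly bonded to C5, and C4 has no hydrogen. From C5 the chain runs through C2, C6 and C3 to C1, with double bonds at C2-C6 and C3-C1, and each of C2, C6 and C3 bears one hydrogen. The new bond C4-C1 forms and closes a six-membered ring made of these carbons alone. C4-C5 drops to a single bond, and so do C2-C6 and C3-C1. C5-C2 and C6-C3 each rise to a double bond. In the product `CC(C)O[C:5]1=[CH:2][CH:6]=[CH:3][C@H:1](C)[C:4]1=O`, C1 is a saturated ring carbon, drawn with a defined configuration, that bears the methyl group, one hydrogen and the new bond to C4, and C4 is now a ring carbonyl carbon. The geometries come from B3LYP-D3(BJ)/def2-SVP; the barriers, electronic energies in the gas phase, count from the reactant at its lowest located minimum. This step's barrier reads 5.7 kcal/mol at B3LYP-D3(BJ)/def2-SVP and 7.2 kcal/mol at ωB97M-V/def2-TZVP, a move by +1.5 kcal/mol. The class's own record, 115 steps computed alike: a median move of +2.8 kcal/mol, eight of ten from +2.0 kcal/mol to +3.5 kcal/mol: this step lies under the lower end of that span. For a next step computed alike expect the barrier at ωB97M-V/def2-TZVP within 0.8 kcal/mol of its barrier at B3LYP-D3(BJ)/def2-SVP plus the class's median: eight of ten or more of the counted steps lay inside. With nothing added this step's barrier at B3LYP-D3(BJ)/def2-SVP lies 1.5 kcal/mol from the one at ωB97M-V/def2-TZVP; the class's median brings it to 8.5 kcal/mol, which is 1.3 kcal/mol off: outside the allowance. This step is itself among the 115 steps counted.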